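Start at the reactant end of the path, with the scheme as drawn: `COC(=O)C[S@@:7](=[O:2])[S:8][CH:3]1CCCC1>>COC(=O)C[S:7][OH:2].C1CC[C:3](=[S:8])C1`. On the left stands one molecule. S7 carries O2, S8 and a methylene group, and that methylene group leads on to a methyl ester. S8 is bonded to C3, a carbon of a cyclopentane ring, and C3 carries H3. That ring has five carbons and stays intact on the right-hand side. The step drawn here, read from left to right, is a syn elimination of a thiosulfinate over five centres, giving a thiocarbonyl compound and a sulfenic acid.

I read it the way I read any scheme, by asking what has to move. H3 leaves C3 and goes over to O2: H3-O2 forms and H3-C3 breaks. S8-S7 breaks too, and the one molecule falls into two. C3-S8 rises to a double bond. The ring with its new thiocarbonyl group is `[S:8]=[C:3]1CCCC1`. S7-O2 drops to a single bond, and the ester side leaves as the sulfenic acid `COC(=O)C[S:7][OH:2]`. At the transition state the reacting atoms H3, O2, S7, S8 and C3 form a ring of five atoms. What I want from the calculation is where that transition state lies, how high the barrier is, and how the bonds keep pace with one another.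

Two conventions come in here. Bond orders are Wiberg bond orders in the IAO basis. Unless the sentence names something else, read every energy as electronic energy at B3LYP-D3(BJ)/def2-SVP in the gas phase and every barrier as measured from the minimum at the reactant end of the path.

The three bonds to watch are H3-O2, H3-C3 and S8-S7. 1% into the stretch of the path in which the bonds change, the electronic energy at B3LYP-D3(BJ)/def2-SVP in the gas phase stands at 2.3 kcal/mol above the minimum at the reactant end of the path; H3-O2 is 1.87 Å long (bond order 0.07), H3-C3 is 1.11 Å long (0.86), S8-S7 is 2.29 Å long (0.71).

Where does the transition state lie? 60% of the stretch of the path in which the bonds change lies before the transition state. And how do H3-O2, H3-C3 and S8-S7 stand at that spot? 60% into the stretch of the path in which the bonds change, the electronic energy at B3LYP-D3(BJ)/def2-SVP in the gas phase stands at 13.6 kcal/mol above the minimum at the reactant end of the path; H3-O2 is 1.28 Å long (bond order 0.41), H3-C3 is 1.31 Å long (0.47), S8-S7 is 2.63 Å long (0.39).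

How high is the climb? The climb comes out as a barrier of 13.6 kcal/mol at B3LYP-D3(BJ)/def2-SVP in the gas phase, in electronic energy, above the minimum at the reactant end of the path. Right beside that comes a barrier of 25.6 kcal/mol at ωB97M-V/def2-TZVP//B3LYP-D3(BJ)/def2-SVP in the gas phase, in electronic energy, above the minimum at the reactant end of the path.

Do H3-O2 and S8-S7 change together or one after the other? Along the path H3-O2 and S8-S7 change together. How much of their change in bond order have the forming and breaking bonds made at the transition state? The three forming and breaking bonds have made 49% of their change in bond order at the transition state, on average: by that measure (under 40% early, over 60% late) it is central; where it lies on the way, in per cent of the stretch, is another measure. The path has a single stage.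

On the other side of the transition state, look at H3-O2 and S8-S7 once more. 98% into the stretch of the path in which the bonds change, the electronic energy at B3LYP-D3(BJ)/def2-SVP in the gas phase stands at 0.5 kcal/mol above the minimum at the reactant end of the path; H3-O2 is 0.98 Å long (bond order 0.80), H3-C3 is 1.94 Å long (0.06), S8-S7 is 2.89 Å long (0.10). The path goes on beyond the point at 98% of that stretch: the energy there is still 10.4 kcal/mol above the minimum at the product end of the path. The step as a whole shows a reaction energy of -9.9 kcal/mol at B3LYP-D3(BJ)/def2-SVP in the gas phase, in electronic energy, between the minima at the two ends of the path. A basis as small as def2-SVP describes oxidised sulfur poorly. With the geometries unchanged, a better level, ωB97M-V/def2-TZVP, gives this step a reaction energy of -1.1 kcal/mol.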